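As drawn, the two members differ in one group on a butadiene skeleton. The methoxy member starts from `CO[C:7]([CH:6]=[CH2:8])=[CH2:4]`, with the methoxy group on C7; the trifluoromethyl member starts from `FC(F)(F)[C:7]([CH:6]=[CH2:8])=[CH2:4]`, with the trifluoromethyl group on the same atom. Each meets the same aldehyde, `N#Cc1cccc([CH:2]=[O:9])c1`, with a cyano group on its ring. The step as drawn for the methoxy member is `CO[C:7]([CH:6]=[CH2:8])=[CH2:4].N#Cc1cccc([CH:2]=[O:9])c1>>CO[C:7]1=[CH:6][CH2:8][C@H:2](c2cccc(C#N)c2)[O:9][CH2:4]1`. Two bonds form, C8-C2 and C4-O9, and a six-membered ring closes. C6-C7 rises to a double bond, while C8-C6, C7-C4 and C2-O9 each drop to a single bond. C7 itself gains no new bond, yet it is bonded directly to C4, one of the atoms that does.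

The forecaster reasoned that the diene would act as the electron donor and the aldehyde as the acceptor. It reasoned that a methoxy group on C7 would feed electron density into the diene and build negative charge at C4. It expected this polarization to suit the electrophilic carbonyl. It expected the trifluoromethyl group to pull electron density out of the diene and deplete C4. The forecaster concluded that the methoxy member would have the lower barrier and guessed the size of the gap.

Unless the sentence names something else, read every energy as electronic energy at ωB97M-V/def2-TZVP on geometries from B3LYP-D3(BJ)/def2-SVP in the gas phase and every barrier as measured from the separated molecules. The members are compared by their exo transition states, and the endo ones are left out. The blind forecast that the methoxy member would have the lower barrier does not hold: the barrier in electronic energy above the separated molecules at ωB97M-V/def2-TZVP//B3LYP-D3(BJ)/def2-SVP in the gas phase for the methoxy member, 30.7 kcal/mol, is higher than that for the trifluoromethyl member, 24.8 kcal/mol. On the size of the gap, the blind forecast of 6.0 kcal/mol for the gap by which the methoxy member would lie below the other, both barriers taken in electronic energy above the separated molecules at ωB97M-V/def2-TZVP//B3LYP-D3(BJ)/def2-SVP in the gas phase, came out 11.9 kcal/mol too large. In the calculation, the barrier in electronic energy above the separated molecules at ωB97M-V/def2-TZVP//B3LYP-D3(BJ)/def2-SVP in the gas phase of the trifluoromethyl member lies 5.9 kcal/mol below that of the methoxy member.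

The two saddle points can now be read bond by bond. The question turns to C4-O9, which closes at the atom bonded to C7. By bond order is meant the Wiberg bond order in the IAO basis, at B3LYP-D3(BJ)/def2-SVP. In the optimised structures, C4-O9 at the transition state of the trifluoromethyl member, 1.91 Å, is shorter than that bond at the transition state of the methoxy member, 1.95 Å. In terms of bond order, the share of its change in bond order that C4-O9 has made at the transition state of the methoxy member, 43%, and that at the transition state of the trifluoromethyl member, 44%, are about the same.

The other new bond, C8-C2, closes at the end of the diene two bonds away from C7. For this bond, C8-C2 at the transition state of the trifluoromethyl member, 2.16 Å, is longer than that bond at the transition state of the methoxy member, 2.07 Å. As to bond order, the share of its change in bond order that C8-C2 has made at the transition state of the methoxy member, 48%, is larger than that at the transition state of the trifluoromethyl member, 42%. Set against each other inside one member, C8-C2 and C4-O9 are about equally far along at the transition state of the methoxy member, and C4-O9 and C8-C2 are about equally far along at the transition state of the trifluoromethyl member. The transition state is central in both members.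

The products are `CO[C:7]1=[CH:6][CH2:8][C@H:2](c2cccc(C#N)c2)[O:9][CH2:4]1` and `N#Cc1cccc([C@@H:2]2[CH2:8][CH:6]=[C:7](C(F)(F)F)[CH2:4][O:9]2)c1`, each a six-membered ring with the varied group on C7. For these products, the reaction energy in electronic energy between the separate, relaxed molecules of the two sides at ωB97M-V/def2-TZVP//B3LYP-D3(BJ)/def2-SVP in the gas phase for the methoxy member, -25.3 kcal/mol, is higher than that for the trifluoromethyl member, -27.6 kcal/mol.

Does the C8-C2 distance at the transition state go along with the barrier here?

In this pair the lower barrier in electronic energy above the separated molecules at ωB97M-V/def2-TZVP//B3LYP-D3(BJ)/def2-SVP in the gas phase goes with the longer C8-C2 distance at the transition state.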